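`[C@@H](C(OCC(F)(F)F)=O)([C@@H](CCCCCC)[C@@:4]([O-:11])(OC)[NH+:9]1CCCC1)C.c1ccc[nH:3][c:6]1=[O:1]`

To the forecaster, the first thing to see was the pair of formal charges in the substrate, on O11 and N9. The reaction as drawn is `[C@@H](C(OCC(F)(F)F)=O)([C@@H](CCCCCC)[C@@:4]([O-:11])(OC)[NH+:9]1CCCC1)C.c1ccc[nH:3][c:6]1=[O:1]>>C(C[C@H]([C@@H](C(=O)OCC(F)(F)F)C)[C@@:4]([N:9]1CCCC1)([OH:11])OC)CCCC.[OH:1][c:6]1[n:3]cccc1`. As drawn, the step is a proton relay via 2-pyridone that turns a zwitterionic tetrahedral adduct into the neutral form.

What must change in the drawing? In the substrate, C4 carries O11, a methoxy group and the ring nitrogen N9, and N9 bears H9. In the pyridone, N3 bears H3 and C6 bears O1. Between the two sides, O11-H3 and H9-O1 form, while N9-H9 and N3-H3 break.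

What should that cost? The forecaster reasoned that in the gas phase the charges on O11 and N9 would be poorly stabilised. It expected the substrate to be strongly driven to neutralise them. The forecaster thought that O11 would be a far stronger base than the deprotonated pyridone. H3 should then move to O11 early and at almost no cost. That would leave H9 as the proton in flight at the top of the barrier, passing to the negatively charged O1. The forecaster reasoned that the ring of atoms holding both protons would be roomy enough to keep both contacts fairly linear. The forecaster expected the step to be strongly downhill, and it expected the barrier to be mostly the cost of organising that ring and stretching N9-H9. The forecaster concluded that the transition state would be early for H9. N9-H9 should be stretched moderately, with H9-O1 still the longer of the two.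

What does the calculation say on the height?

Both energies and geometries rest on a neural network potential named OrbMol v2. The zero is the reactant-side minimum, in gas-phase electronic energy; at the start of the path the molecules lie together as a single complex. The step comes out with a 3.4 kcal/mol barrier. The blind guess of 3.5 kcal/mol for the barrier lies 0.1 kcal/mol over the calculated value. For the reaction as drawn the calculation shows a reaction energy of -2.6 kcal/mol, between the path's two minima, the products lying together as one complex. At this level, and between these minima, the step is less downhill than the forecaster expected. The start is one located arrangement of the partners, in one conformer, which need not be the lowest.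

Where do the two protons sit in the reactants? N9 holds H9 and N3 holds H3, and the optimised structure shows an N9-H9 length of 1.03 Å in the path's first minimum and N3-H3 at 1.05 Å at the reactant end of the path.

And in the products? There both protons have oxygen partners, with O11-H3 at 0.99 Å at the product end and H9-O1 at 1.01 Å in the path's last minimum.

Where does H3 stand at the saddle point? For the proton between N3 and O11, the transition state shows an N3-H3 distance of 1.33 Å at the saddle and O11-H3 at 1.16 Å at the saddle point. The Wiberg bond orders are those of GFN2-xTB. In those terms the same proton has an N3-H3 bond order of 0.37 at the transition state and an O11-H3 bond order of 0.50.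

And the bonds that carry no proton? Around C4 the transition state shows a C4-O11 bond order of 1.13 and a C4-N9 bond order of 0.80, and the pyridone ring has an O1-C6 bond order of 1.40.

The remaining question concerns H9, between N9 and O1. Its bond orders are an N9-H9 bond order of 0.73 and an H9-O1 bond order of 0.16. On the nitrogen side, the saddle point shows N9-H9 at 1.08 Å at the saddle point. The forecast of 1.20 Å for N9-H9 is 0.12 Å longer than the calculated value. Toward O1 the transition state has an H9-O1 separation of 1.54 Å at the saddle. The forecast of 1.36 Å for H9-O1 is 0.18 Å shorter than the calculated value. The guess that H9 would be the proton in flight did not hold: at the saddle H3 is in flight, while H9 is still largely on N9. The potential imitates ωB97M-V in def2-TZVPD. To agree with DFT on similar steps, the energy of the saddle point was lowered by three tenths of a kcal/mol. Electronic energies hold no zero-point energy, while a hydrogen moves in this step.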